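In the diene `COC(=O)[C:6]1=[CH:1]C[CH:7]=[CH:3]1` the ester group sits on C6, an inner carbon of the four-carbon unit that runs from C1 through C6 and C3 to C7, and a methylene group links C1 and C7 into a five-membered ring. In the aldehyde `C[CH:8]=[O:2]` the carbon C8 bears a methyl group and is doubly bonded to O2. C1-C8 forms and C7-O2 forms in the same step. C1-C6 drops to a single bond, C3-C7 drops to a single bond, C8-O2 drops to a single bond, and C6-C3 rises to a double bond next to the ester group. The product is the bridged bicyclic ether `COC(=O)C1=C[C@@H]2C[C@H]1[C@H](C)O2`. At the transition state the reacting atoms form a ring of six atoms, in the endo shape.

The forecaster reasoned that the ester group takes electron density from the diene and that the aldehyde is itself short of electrons. It reasoned that neither partner is polarised toward the other, so the barrier should lie above that of an ordinary all-carbon cycloaddition of the parent ring. The reaction energy was expected to be negative, but the forecaster thought that the strength of the carbonyl double bond would limit the release.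

For the convention, energies are given in electronic energy at ωB97M-V/def2-TZVP//B3LYP-D3(BJ)/def2-SVP in the gas phase, unless something else is named, and a barrier is counted from the separated molecules. The climb to the saddle point comes out as a 21.6 kcal/mol barrier in electronic energy above the separated molecules at ωB97M-V/def2-TZVP//B3LYP-D3(BJ)/def2-SVP in the gas phase. The blind forecast of 24.0 kcal/mol for the barrier in electronic energy above the separated molecules at ωB97M-V/def2-TZVP//B3LYP-D3(BJ)/def2-SVP in the gas phase was 2.4 kcal/mol too high. Across the whole step the calculation gives a reaction energy of -11.9 kcal/mol in electronic energy between the separate, relaxed molecules of the two sides at ωB97M-V/def2-TZVP//B3LYP-D3(BJ)/def2-SVP in the gas phase. On this quantity, the blind forecast of -14.0 kcal/mol for the reaction energy in electronic energy between the separate, relaxed molecules of the two sides at ωB97M-V/def2-TZVP//B3LYP-D3(BJ)/def2-SVP in the gas phase was 2.1 kcal/mol too low.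

The same saddle point carries other numbers once the kind of energy changes. Zero-point energy is the vibrational energy that a molecule keeps even in its lowest vibrational state. With it included, the optimised structures yield a 24.3 kcal/mol barrier in electronic energy with zero-point energy above the separated molecules at ωB97M-V/def2-TZVP//B3LYP-D3(BJ)/def2-SVP in the gas phase. The thermal terms then lead to a 23.1 kcal/mol barrier in enthalpy above the separated molecules at ωB97M-V/def2-TZVP//B3LYP-D3(BJ)/def2-SVP in the gas phase. The next kind is a 37.5 kcal/mol barrier in free energy (harmonic, 1 atm) above the separated molecules at ωB97M-V/def2-TZVP//B3LYP-D3(BJ)/def2-SVP in the gas phase. A different treatment of the low modes leaves a 37.8 kcal/mol barrier in free energy (low modes after Grimme, 1 atm) above the separated molecules at ωB97M-V/def2-TZVP//B3LYP-D3(BJ)/def2-SVP in the gas phase. A change of standard state, with harmonic modes kept, brings a 35.6 kcal/mol barrier in free energy (harmonic, 1 M) above the separated molecules at ωB97M-V/def2-TZVP//B3LYP-D3(BJ)/def2-SVP in the gas phase.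

The other choice is the starting point of the count. The two partners form a complex on the way to the saddle point, and from there the step has a 26.3 kcal/mol barrier in electronic energy above the complex of the two partners at ωB97M-V/def2-TZVP//B3LYP-D3(BJ)/def2-SVP in the gas phase.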